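`C[Si](C)(C)C[C:6]([C-:7](C#N)[N+:5](C)=[CH2:1])=[O:4]`

The one bond to make is C1-O4, in the reaction as drawn: `C[Si](C)(C)C[C:6]([C-:7](C#N)[N+:5](C)=[CH2:1])=[O:4]>>C[Si](C)(C)C[C:6]1=[C:7](C#N)[N:5](C)[CH2:1][O:4]1`. The step drawn here, read from left to right, is a ring closure of an acyl azomethine ylide to a 4-oxazoline. On the left, C1 is the methylene end of a carbon-nitrogen double bond to N5, and N5 carries a methyl group and a formal positive charge. N5 is also bonded to C7, which carries the cyano group and a formal negative charge. C7 is joined to the carbonyl carbon C6, and C6 bears O4 and the trimethylsilylmethyl group. As drawn, no bond breaks outright. On the way, N5-C1 drops to a single bond, C6-O4 drops to a single bond, and C7-C6 rises to a double bond. On the right, the formal charges are gone and O4 is bonded to both C1 and C6, so a ring closes through C1, N5, C7, C6 and O4, five atoms in all.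

A chemist who meets a barrier in a paper wants to know which level stands behind it. How high is the barrier here? Does the right-hand side lie below the left in energy? And how far do those numbers differ from level to level on this one saddle point?

The saddle point and the minima on both sides were optimised at B3LYP-D3(BJ)/def2-SVP, and every other level below is a single point on those geometries. The level is B3LYP-D3(BJ)/def2-SVP in the gas phase and the energies are given in electronic energy, unless something else is named; a barrier is counted from the reactant at its lowest located minimum. Forming C1-O4 means crossing a 9.1 kcal/mol barrier in electronic energy above the reactant at its lowest located minimum at B3LYP-D3(BJ)/def2-SVP in the gas phase. For the two sides of the step, the calculation has a -2.4 kcal/mol reaction energy in electronic energy between the separate, relaxed molecules of the two sides at B3LYP-D3(BJ)/def2-SVP in the gas phase. These two numbers are the reference for the rest.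

Start by swapping the basis set and keeping the functional. That swap yields an 8.1 kcal/mol barrier in electronic energy above the reactant at its lowest located minimum at B3LYP-D3(BJ)/6-31G(d)//B3LYP-D3(BJ)/def2-SVP in the gas phase. The energy between the two sides comes to a -4.1 kcal/mol reaction energy in electronic energy between the separate, relaxed molecules of the two sides at B3LYP-D3(BJ)/6-31G(d)//B3LYP-D3(BJ)/def2-SVP in the gas phase. Against the reference, going from B3LYP-D3(BJ)/def2-SVP to B3LYP-D3(BJ)/6-31G(d)//B3LYP-D3(BJ)/def2-SVP, in electronic energy in the gas phase, lowers the barrier, counted from the reactant at its lowest located minimum, by 1.1 kcal/mol.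

Next the functional changes, while the basis set stays that of the reference. This single point brings an 8.1 kcal/mol barrier in electronic energy above the reactant at its lowest located minimum at ωB97X-D/def2-SVP//B3LYP-D3(BJ)/def2-SVP in the gas phase. The two sides then stand at a -7.9 kcal/mol reaction energy in electronic energy between the separate, relaxed molecules of the two sides at ωB97X-D/def2-SVP//B3LYP-D3(BJ)/def2-SVP in the gas phase.

What do two other basis sets give with that same functional? The first brings an 8.1 kcal/mol barrier in electronic energy above the reactant at its lowest located minimum at ωB97X-D/def2-TZVP//B3LYP-D3(BJ)/def2-SVP in the gas phase. Its figure for the two sides is a -7.7 kcal/mol reaction energy in electronic energy between the separate, relaxed molecules of the two sides at ωB97X-D/def2-TZVP//B3LYP-D3(BJ)/def2-SVP in the gas phase. Set beside the reference, going from B3LYP-D3(BJ)/def2-SVP to ωB97X-D/def2-TZVP//B3LYP-D3(BJ)/def2-SVP, in electronic energy in the gas phase, lowers the barrier, counted from the reactant at its lowest located minimum, by 1.1 kcal/mol. The second brings a 7.9 kcal/mol barrier in electronic energy above the reactant at its lowest located minimum at ωB97X-D/6-311+G(d,p)//B3LYP-D3(BJ)/def2-SVP in the gas phase. For the two sides it has a -7.2 kcal/mol reaction energy in electronic energy between the separate, relaxed molecules of the two sides at ωB97X-D/6-311+G(d,p)//B3LYP-D3(BJ)/def2-SVP in the gas phase. Once more beside the reference, going from B3LYP-D3(BJ)/def2-SVP to ωB97X-D/6-311+G(d,p)//B3LYP-D3(BJ)/def2-SVP, in electronic energy in the gas phase, lowers the barrier, counted from the reactant at its lowest located minimum, by 1.3 kcal/mol.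

A third functional closes the round. Its single point carries a 10.0 kcal/mol barrier in electronic energy above the reactant at its lowest located minimum at M06-2X/6-311+G(d,p)//B3LYP-D3(BJ)/def2-SVP in the gas phase. Between the two sides it places a -7.3 kcal/mol reaction energy in electronic energy between the separate, relaxed molecules of the two sides at M06-2X/6-311+G(d,p)//B3LYP-D3(BJ)/def2-SVP in the gas phase. Finally, going from B3LYP-D3(BJ)/def2-SVP to M06-2X/6-311+G(d,p)//B3LYP-D3(BJ)/def2-SVP, in electronic energy in the gas phase, moves the barrier, counted from the reactant at its lowest located minimum, by 0.8 kcal/mol, which counts as about the same.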